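The forecaster pictured a ring of six reacting atoms on seeing `C=[C:7](/[N:1]=[CH:6]/C)[C:8](C)(O)[OH:2]`, a retro-ene fragmentation in the forecaster's view. What can be read off the drawing without any number? The hydroxyl hydrogen H2 sits on O2 in the reactant and on C6 in the product `C=[C:7]=[N:1][CH2:6]C`. C6-H2 forms, O2-H2 breaks and C8-C7 breaks, and the other product is `C[C:8](O)=[O:2]`.

How high should the barrier be? The forecaster reasoned that handing a proton-like hydrogen to the carbon of the imine would be electronically unfavourable, since it thought this carbon to be the electrophilic end. It reasoned that negative charge developing at C7 would be pushed through N1 and should ease the mismatch in part. The forecaster expected poor overlap between the breaking bond at C7 and the imine pi system, so that twisting would be needed. The second hydroxyl group on C8 was thought to help by stabilising the developing carbonyl carbon. The forecaster judged that the barrier should fall in the range of related retro-ene eliminations.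

Where should the hydrogen stand at the saddle point? The forecaster expected a late transition state for a hydrogen moving from oxygen to carbon. It thought that H2 would be more than evenly shared toward C6, with both bonds to H2 expected at nearly equal stretched lengths. The forecaster argued that bonds from hydrogen to carbon should be naturally longer than those to oxygen, so that O2-H2 would be more broken than C6-H2 is unformed.

The RGD1 data set reports no path followed from this saddle point at a DFT level; it assigned the saddle point to this reaction with a trained classifier. The saddle point and the energies are the set's: electronic energies at B3LYP-D3/TZVP in the gas phase, each side as the set optimised it, each molecule on its own. Ours, at B3LYP-D3(BJ)/def2-SVP on the set's geometries, are the bond orders (Wiberg, IAO basis) and the IAO charges.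

What has to be known about the geometry is the position of H2 between its two partners. On the carbon side the optimised saddle point has C6-H2 at 1.41 Å at the transition state; the forecast of 1.30 Å for C6-H2 is 0.11 Å shorter than the calculated value and counts as a hit. On the oxygen side the same structure shows O2-H2 at 1.19 Å. For this bond, the forecast of 1.32 Å for O2-H2 is 0.13 Å longer than the calculated value and counts as a hit. The third distance to ask about belongs to the carbon-carbon bond, and the calculation places C8-C7 at 2.14 Å.

A length alone does not tell how much bonding is there, which is a matter for the bond orders. On the hydrogen's two bonds: C6-H2 has made 39% of its change in bond order, and O2-H2 has made 43% of its change in bond order. The guess that H2 would be more than evenly shared toward C6 does not hold: H2 is still nearer O2. At the transition state, O2-H2 and C6-H2 are about equally far along. For the carbon-carbon bond, C8-C7 has made 62% of its change in bond order at the transition state. On average the three forming and breaking bonds stand at 48% of their change in bond order. As to where that puts the saddle point between the two sides, the blind forecast that the transition state would be late does not hold: the saddle point is central.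

What do the two sides cost against each other? The step comes with a 7.0 kcal/mol reaction energy. The back reaction faces a reverse barrier of 41.1 kcal/mol above the separate products. How high is the forward climb? The computed answer is a barrier of 48.1 kcal/mol above the reactant, and the blind forecast of 47.0 kcal/mol for the barrier lies 1.1 kcal/mol under the calculated value and counts as a hit.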